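How can one saddle point carry several barriers, and which of them belongs to this reaction?

Let us start from the drawing: `N#Cc1cccc([C@H:5]2[CH:9]=[CH:1][CH2:6][S@:4](=O)[O:8]2)c1>>N#Cc1cccc(/[CH:5]=[CH:9]/[CH:1]=[CH2:6])c1.O=[S:4]=[O:8]`. On the left stands one six-membered ring made of C5, C9, C1, C6, S4 and O8. C5 carries a hydrogen and a benzene ring with a cyano group in the meta position, and it is bonded to O8 and C9. S4 bears a doubly bonded oxygen as well as O8 and C6, and C6 is a methylene group. C9 and C1 share the ring's double bond.

Now read across the arrow. C6-S4 breaks and C5-O8 breaks. C6-C1 rises to a double bond, C9-C5 rises to a double bond, and C1-C9 drops to a single bond. O8-S4 gains double-bond character. As drawn, from left to right, this step is a retro-hetero-Diels-Alder loss of sulfur dioxide from a sultine to a diene. At the transition state the reacting atoms form a ring of six atoms, and its shape is exo.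

What is open, then? How high does the saddle point stand, where does the count begin, and what becomes of the number when the level of theory changes?

Energies are given in electronic energy at ωB97M-V/def2-TZVP//B3LYP-D3(BJ)/def2-SVP in the gas phase, unless something else is named, and a barrier is counted from the reactant at its lowest located minimum. In those terms, the step has a 21.7 kcal/mol barrier in electronic energy above the reactant at its lowest located minimum at ωB97M-V/def2-TZVP//B3LYP-D3(BJ)/def2-SVP in the gas phase.

Now the starting point. The left side of the drawing is one molecule, so no complex of two partners enters the count. The path, though, begins at a minimum of its own. Counted from there, the step has a 21.8 kcal/mol barrier in electronic energy above the minimum at the reactant end of the path at ωB97M-V/def2-TZVP//B3LYP-D3(BJ)/def2-SVP in the gas phase.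

Next comes the level of theory, with the geometries held as they are. The barrier in electronic energy above the reactant at its lowest located minimum in the gas phase, always with the saddle point and the minima on both sides as optimised at B3LYP-D3(BJ)/def2-SVP, comes to 16.2 kcal/mol at B3LYP-D3(BJ)/def2-SVP, 24.6 kcal/mol at M06-2X/6-311+G(d,p), 16.9 kcal/mol at PBE0-D3(BJ)/def2-TZVP and 21.7 kcal/mol at ωB97M-V/def2-TZVP. Each of these energies can be set against the level of the geometries. For one of them, in electronic energy in the gas phase, the change from B3LYP-D3(BJ)/def2-SVP to M06-2X/6-311+G(d,p)//B3LYP-D3(BJ)/def2-SVP raises the barrier, counted from the reactant at its lowest located minimum, by 8.4 kcal/mol. For another, in electronic energy in the gas phase, the change from B3LYP-D3(BJ)/def2-SVP to PBE0-D3(BJ)/def2-TZVP//B3LYP-D3(BJ)/def2-SVP moves the barrier, counted from the reactant at its lowest located minimum, by 0.7 kcal/mol, which counts as about the same.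

Where does the step lead? It ends at the diene `C=C/C=C/c1cccc(C#N)c1` and `O=S=O`. The path has a reaction energy of 4.4 kcal/mol in electronic energy between the minima at the two ends of the path at ωB97M-V/def2-TZVP//B3LYP-D3(BJ)/def2-SVP in the gas phase. It also has a reaction energy of 4.1 kcal/mol in electronic energy between the minima at the two ends of the path at B3LYP-D3(BJ)/def2-SVP in the gas phase.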